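In `C/[CH:1]=[CH:4]/[CH:8]=[CH2:6].CCOC(=O)C[CH:3]=[O:5]>>CCOC(=O)C[C@H:3]1[CH2:6][CH:8]=[CH:4][C@@H:1](C)[O:5]1`, the left side holds two molecules. The diene carries a methyl group on C1, and its other end, C6, is a methylene end. C1 and C4 share one double bond, C8 and C6 the other. In the aldehyde, C3 is double-bonded to O5 and bears a hydrogen and a methylene group joined to the ethyl ester group. Of the four atoms that gain a new bond, C1 and C3 each carry a carbon substituent, C6 carries hydrogens alone, and O5 is bonded to C3 alone.

As drawn, from left to right, this step is a hetero-Diels-Alder reaction of a diene with a heterodienophile.

Two bonds form, C6-C3 and C1-O5, and the product as drawn is a six-membered ring that contains O5. Reading the two sides against each other, C3-O5, C6-C8 and C4-C1 each drop to a single bond, and C8-C4 rises to a double bond. At the saddle point the reacting atoms form a ring of six atoms, and the shape is endo. The saddle point and the minima on both sides were optimised at B3LYP-D3(BJ)/def2-SVP in the gas phase; every other level discussed here is a single point on those geometries.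

How high does this saddle point stand, and how far does that number differ from level to level? And what becomes of the reaction energy? Here the level is B3LYP-D3(BJ)/def2-SVP in the gas phase, energies are told in electronic energy and a barrier is measured from the separated molecules, save where something else is named.

Two further levels are taken up, and the shifts come before the barriers themselves. The first of them keeps the functional of the optimisation and changes the basis set. In electronic energy in the gas phase, the change from B3LYP-D3(BJ)/def2-SVP to B3LYP-D3(BJ)/def2-TZVP//B3LYP-D3(BJ)/def2-SVP raises the barrier, counted from the separated molecules, by 4.3 kcal/mol. Turning to the other single point, in electronic energy in the gas phase, the change from B3LYP-D3(BJ)/def2-SVP to B3LYP/6-31G(d)//B3LYP-D3(BJ)/def2-SVP raises the barrier, counted from the separated molecules, by 9.1 kcal/mol.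

What, then, are the barriers themselves? For the optimised saddle point the calculation gives a 14.4 kcal/mol barrier above the separated molecules, in electronic energy at B3LYP-D3(BJ)/def2-SVP in the gas phase. The first single point yields an 18.7 kcal/mol barrier above the separated molecules, in electronic energy at B3LYP-D3(BJ)/def2-TZVP//B3LYP-D3(BJ)/def2-SVP in the gas phase. The second single point yields a 23.5 kcal/mol barrier above the separated molecules, in electronic energy at B3LYP/6-31G(d)//B3LYP-D3(BJ)/def2-SVP in the gas phase.

Now the reaction energies, taken in the same sequence. The optimised minima give a reaction energy that comes to -29.6 kcal/mol between the separate, relaxed molecules of the two sides, in electronic energy at B3LYP-D3(BJ)/def2-SVP in the gas phase. The first single point brings a reaction energy that comes to -21.6 kcal/mol between the separate, relaxed molecules of the two sides, in electronic energy at B3LYP-D3(BJ)/def2-TZVP//B3LYP-D3(BJ)/def2-SVP in the gas phase. The second single point closes the series with a reaction energy that comes to -21.0 kcal/mol between the separate, relaxed molecules of the two sides, in electronic energy at B3LYP/6-31G(d)//B3LYP-D3(BJ)/def2-SVP in the gas phase. Outside that comparison, ωB97M-V/def2-TZVP, which benchmarks usually find more accurate, gives this step a barrier of 19.7 kcal/mol and a reaction energy of -30.1 kcal/mol on the same geometries.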